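The question: for `O=[C:2]1[CH:9]=[C:1](Cl)[C@H:5]1Oc1ccccc1>>O=[C:2]=[CH:9]/[C:1](Cl)=[CH:5]\Oc1ccccc1`, which bonds change, and what margin belongs to a further step of its class?

C2-C5 has to break, and no pair of atoms that is unbonded in the reactant has to be joined. As drawn, from left to right, this step is an electrocyclic ring opening of a cyclobutenone to a vinylketene.

The reactant is a ring of four carbons: C2, C9, C1 and C5. C2 is the carbonyl carbon, with its oxygen doubly bonded and with single bonds to C9 and C5. C9 carries one hydrogen and is doubly bonded to C1, and C1 carries the chlorine. C5 carries one hydrogen and the phenoxy group, joined through its oxygen, and it is the stereocentre of the ring. The product is an open chain that runs from the carbonyl oxygen through C2, C9, C1 and C5 to the phenoxy oxygen. With C2-C5 gone, C2 has two partners, the oxygen and C9. C2-C9 rises to a double bond, which gives C2 two double bonds side by side. C9-C1 drops to a single bond. C1-C5 rises to a double bond, and C5 is a stereocentre no more. On that new double bond, as drawn, the phenoxy oxygen stands on the same side as C9, and the chlorine stands opposite it.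

One set of geometries, optimised at B3LYP-D3(BJ)/def2-SVP, serves both levels; the energies are electronic, in the gas phase; reaction energies are differences between the reactant and the product, each at its lowest located minimum. From B3LYP-D3(BJ)/def2-SVP to B3LYP-D3(BJ)/def2-TZVP this step's reaction energy goes from -5.5 kcal/mol to -7.1 kcal/mol; the shift is -1.6 kcal/mol. Among the 919 steps counted for this class, the median shift is -1.8 kcal/mol, with eight of ten between -2.9 kcal/mol and -0.7 kcal/mol; this step is among those counted and lies inside that span. With a further step of this class in hand, its reaction energy at B3LYP-D3(BJ)/def2-SVP less 1.8 kcal/mol stands for the one at B3LYP-D3(BJ)/def2-TZVP; the margin is 1.1 kcal/mol, that span's farthest reach from its median; such a margin covers the move from one level to the other and says nothing of the error left at the second. Worked on this step, -5.5 kcal/mol less 1.8 kcal/mol makes -7.3 kcal/mol, where B3LYP-D3(BJ)/def2-TZVP gives -7.1 kcal/mol; 0.2 kcal/mol apart, inside the margin.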